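Five reacting atoms close a ring at the transition state, and the drawing of the 3-furyl member shows them: `c1ccc([N+:6](=[CH2:2])[O-:5])cc1.c1cc(C[C:7]#[CH:8])co1>>c1ccc([N:6]2[CH2:2][CH:8]=[C:7](Cc3ccoc3)[O:5]2)cc1`. C2 is the methylene carbon of `[CH2:2]=[N+:6]([O-:5])c1ccccc1`, N6 carries the formal positive charge and O5 the formal negative charge. C7 and C8 are the two carbons of the triple bond in `[CH:8]#[C:7]Cc1ccoc1`. Two bonds form, C2-C8 and O5-C7. C2-N6 drops to a single bond, and C8-C7, drawn triple in the alkyne, is drawn double in the product. The formal charges on N6 and O5 are gone from the drawn product, and the ring of five atoms stays.

What differs from member to member? All five share the partner with the phenyl group on N6. The change lies in the other partner. There C8 bears only its hydrogen, and C7 bears a methylene in every member. The varied group hangs on that methylene, which stands between the group and C7. The varied group therefore sits next to the carbon that takes up O5, and it is kept off the reacting atoms by one atom.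

As drawn, the five fall into three kinds. The 3-furyl member, `C#CCc1ccoc1`, and the oxazol-2-yl member, `C#CCc1ncco1`, put a five-membered ring on the methylene through a ring carbon. The trifluoromethoxy member, `C#CCOC(F)(F)F`, and the methoxycarbonyloxy member, `C#CCOC(=O)OC`, put an oxygen on it. The methoxymethyl member, `C#CCCOC`, puts a second methylene there, with the ether oxygen on that second methylene.

How high is the climb to the transition state for each kind? What follows is electronic energy at ωB97M-V/def2-TZVP on geometries from B3LYP-D3(BJ)/def2-SVP in the gas phase, with each barrier counted from the separated molecules, wherever nothing else is named. The barrier in electronic energy above the separated molecules at ωB97M-V/def2-TZVP//B3LYP-D3(BJ)/def2-SVP in the gas phase for the 3-furyl member, 7.1 kcal/mol, is lower than that for the methoxymethyl member, 10.5 kcal/mol. Next comes an 8.1 kcal/mol barrier in electronic energy above the separated molecules at ωB97M-V/def2-TZVP//B3LYP-D3(BJ)/def2-SVP in the gas phase for the oxazol-2-yl member. The barrier in electronic energy above the separated molecules at ωB97M-V/def2-TZVP//B3LYP-D3(BJ)/def2-SVP in the gas phase for the trifluoromethoxy member, 6.3 kcal/mol, and that for the methoxycarbonyloxy member, 6.4 kcal/mol, are about the same. The calculation finds a range of 4.2 kcal/mol between the lowest and the highest value of the barrier in electronic energy above the separated molecules at ωB97M-V/def2-TZVP//B3LYP-D3(BJ)/def2-SVP in the gas phase in the series.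

Which other quantity changes along with these barriers? Three can be taken in turn: the distances at the transition state, the charge on C7, and the reaction energy.

How far have the two new bonds come at the transition state? The bond orders are of Wiberg's kind, in the IAO basis and the charges are IAO charges, at B3LYP-D3(BJ)/def2-SVP. The transition state is early in all five members. The optimised structures have lengths of 2.20 Å for C2-C8 and 2.22 Å for O5-C7 at the transition state of the 3-furyl member, lengths of 2.17 Å for C2-C8 and 2.27 Å for O5-C7 at the transition state of the methoxymethyl member and lengths of 2.20 Å for C2-C8 and 2.23 Å for O5-C7 at the transition state of the oxazol-2-yl member. The remaining two partners give lengths of 2.17 Å for C2-C8 and 2.24 Å for O5-C7 at the transition state of the trifluoromethoxy member and lengths of 2.19 Å for C2-C8 and 2.17 Å for O5-C7 at the transition state of the methoxycarbonyloxy member.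

Does the O5-C7 distance at the transition state go along with the barrier?

Among the five members, in every pair that differs in both, the lower barrier in electronic energy above the separated molecules at ωB97M-V/def2-TZVP//B3LYP-D3(BJ)/def2-SVP in the gas phase goes with the shorter O5-C7 distance at the transition state; in two further pairs the barrier differs though that distance does not.

Now the charge on C7. In rising order of the charge on C7 at the transition state: the methoxycarbonyloxy member, 0.00 e, and the trifluoromethoxy member, 0.00 e, about the same; the 3-furyl member, 0.03 e, and the methoxymethyl member, 0.03 e, and the oxazol-2-yl member, 0.03 e, about the same.

Does the charge on C7 at the transition state go along with the barrier?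

Among the five members, in every pair that differs in both, the lower barrier in electronic energy above the separated molecules at ωB97M-V/def2-TZVP//B3LYP-D3(BJ)/def2-SVP in the gas phase goes with the less positive charge on C7 at the transition state; in two further pairs the barrier differs though that charge does not.

Now the reaction energies. The ring closure comes with a reaction energy of -57.6 kcal/mol in electronic energy between the separate, relaxed molecules of the two sides at ωB97M-V/def2-TZVP//B3LYP-D3(BJ)/def2-SVP in the gas phase for the 3-furyl member. Next stands a reaction energy of -53.6 kcal/mol in electronic energy between the separate, relaxed molecules of the two sides at ωB97M-V/def2-TZVP//B3LYP-D3(BJ)/def2-SVP in the gas phase for the methoxymethyl member. Then comes a reaction energy of -56.6 kcal/mol in electronic energy between the separate, relaxed molecules of the two sides at ωB97M-V/def2-TZVP//B3LYP-D3(BJ)/def2-SVP in the gas phase for the oxazol-2-yl member. The calculation continues with a reaction energy of -57.1 kcal/mol in electronic energy between the separate, relaxed molecules of the two sides at ωB97M-V/def2-TZVP//B3LYP-D3(BJ)/def2-SVP in the gas phase for the trifluoromethoxy member. Beside it stands a reaction energy of -58.3 kcal/mol in electronic energy between the separate, relaxed molecules of the two sides at ωB97M-V/def2-TZVP//B3LYP-D3(BJ)/def2-SVP in the gas phase for the methoxycarbonyloxy member.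

Does the reaction energy go along with the barrier here?

Among the five members, in every pair that differs in both, the lower barrier in electronic energy above the separated molecules at ωB97M-V/def2-TZVP//B3LYP-D3(BJ)/def2-SVP in the gas phase goes with the lower reaction energy between the separate, relaxed molecules of the two sides; in one further pair the barrier differs though the reaction energy does not.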